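Frontier orbitals are where I start, with the reaction in front of me: `C[Si:3]Cl.C[SiH:6](C)Cc1ccccc1>>C[Si@H:3](Cl)[Si:6](C)(C)Cc1ccccc1`. Of the two molecules, partner A is `C[Si:3]Cl`, which bears Si3, and partner B is `C[SiH:6](C)Cc1ccccc1`, which bears H6 and Si6. Partner A has the HOMO of partner A at -6.4 eV at B3LYP-D3(BJ)/def2-SVP and the LUMO of partner A at -2.6 eV at B3LYP-D3(BJ)/def2-SVP. Partner B carries the HOMO of partner B at -6.4 eV at B3LYP-D3(BJ)/def2-SVP and the LUMO of partner B at -0.2 eV at B3LYP-D3(BJ)/def2-SVP. Which filled orbital sits closer to which empty one? The gap from the HOMO of partner B to the LUMO of partner A at B3LYP-D3(BJ)/def2-SVP, 3.7 eV, is smaller than the gap from the HOMO of partner A to the LUMO of partner B at B3LYP-D3(BJ)/def2-SVP, 6.2 eV.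

The step drawn here, read from left to right, is an insertion of a silylene into the Si-H bond of a hydrosilane. The silylene in this step bears a chlorine atom on its silicon.

Now the drawing. At the start Si3 carries a methyl group and a chlorine atom, and nothing else. Si6 carries two methyl groups, a benzyl group and H6. Two bonds form and one breaks: Si3-Si6 and Si3-H6 are new, and Si6-H6 is lost. H6 moves across from Si6 to Si3, and in the product Si3 bears four groups: the methyl group, the chlorine atom, Si6 and the former H6. The benzyl group and the two methyl groups stay on Si6 throughout.

Where does H6 stand between the two silicon atoms at the transition state? How far has each bond come there? Which partner hands over electrons? And how high is the climb, and where does the step end?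

The optimised structure has Si3-Si6 at 2.46 Å and Si3-H6 at 1.65 Å and Si6-H6 at 1.73 Å at the transition state. For H6 itself, Si3-H6 at the transition state, 1.65 Å, is shorter than Si6-H6, 1.73 Å. The ends of the path carry an Si6-H6 distance of 1.53 Å at the reactant end of the path, an Si3-Si6 distance of 2.35 Å at the product end of the path and an Si3-H6 distance of 1.49 Å. The saddle point carries a single imaginary frequency of 253i cm-1. Which stretch carries that motion? Si6-H6 makes up 65% of the stretching of the three forming and breaking bonds in the imaginary mode, and Si3-Si6 makes up 26% of the stretching of the three forming and breaking bonds in the imaginary mode.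

By bond order is meant the Wiberg bond order in the IAO basis, by charge the IAO charge, at B3LYP-D3(BJ)/def2-SVP. Bond by bond, the structure shows an Si3-Si6 bond order of 0.57 at the transition state and an Si3-H6 bond order of 0.59, beside an Si6-H6 bond order of 0.33. As for progress along the whole change, the three forming and breaking bonds have made 53% of their change in bond order on average. The step runs with a synchronicity of 0.97 at the transition state. The transition state is central, and the path runs in one stage. On the electrons, partner B has given up 0.18 e of charge at the transition state, and partner A has taken up 0.18 e of charge at the transition state.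

Last comes the height of the climb. Energies are given in free energy (low modes after Grimme, 1 atm) at ωB97M-V/def2-TZVP//B3LYP-D3(BJ)/def2-SVP in the gas phase and a barrier is counted from the separated molecules, unless something else is named. For this step the calculation gives a 15.0 kcal/mol barrier at ωB97M-V/def2-TZVP//B3LYP-D3(BJ)/def2-SVP in the gas phase, in free energy (low modes after Grimme, 1 atm), above the separated molecules. The end of the step comes with a reaction energy of -28.9 kcal/mol at ωB97M-V/def2-TZVP//B3LYP-D3(BJ)/def2-SVP in the gas phase, in free energy (low modes after Grimme, 1 atm), between the separate, relaxed molecules of the two sides.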